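Look at `[H]/[N:5]=[N:2]/[CH:6]1CC(C)(C)[C:8]1=O` and see what sits where. C6 is a ring carbon of a four-membered ring and carries the diazene group through N2; N2 is doubly bonded to N5, which bears a hydrogen. Next to C6 in the ring stands the carbonyl carbon C8, and on the other side of C8 sits the carbon with two methyl groups. Now look at `CC1(C)C[CH:6]=[N:2][NH:5][C:8]1=O`. What has changed? N5-C8 forms and C8-C6 breaks, so both nitrogens enter the ring and a six-membered ring results. As drawn, C6-N2 rises to a double bond and N5-N2 drops to a single bond. At the transition state the reacting atoms form a ring of four atoms.

How high is the barrier, and how long does a molecule wait in front of it? A word on conventions: unless something else is named, an energy here is a free energy (low modes after Grimme, 1 M) at ωB97M-V/def2-TZVP on geometries from B3LYP-D3(BJ)/def2-SVP in the gas phase, and a barrier is counted from the minimum at the reactant end of the path. For this rearrangement the calculation finds a 36.9 kcal/mol barrier in free energy (low modes after Grimme, 1 M) above the minimum at the reactant end of the path at ωB97M-V/def2-TZVP//B3LYP-D3(BJ)/def2-SVP in the gas phase.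

What is a rate constant here? It is what transition state theory gives for such a barrier at one temperature, for the gas phase. And a half-life? The time after which half of the starting molecules are left at that rate constant. You arrive at an Eyring rate constant of 1.6 x 10^-8 s-1 at 393 K (120 °C), from the free energy (low modes after Grimme, 1 M) barrier carried to that temperature. This rate constant yields a half-life of 502.9 d at 393 K (120 °C), from the free energy (low modes after Grimme, 1 M) barrier carried to that temperature. That is a time measured in years.

Take these figures with the caution they need. None of these times is sharper than the barrier behind it, and a barrier at this level may be off by 3 to 5 kcal/mol, which at room temperature is a factor of about 160 to 4,600 in rate.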